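`[F:2][C:3][F:8].O=[N+]([O-])c1ccc([C:5]#[C:4]c2ccccc2)cc1`

Read the drawing the way you would read any scheme on a slide. The carbene carbon C3 carries two fluorines, F2 and F8, and nothing else. The alkyne has two carbons, C4 and C5, and each one carries an aryl ring. On C4 sits a plain phenyl ring. On C5 sits a phenyl ring with a nitro group at the para position, opposite the alkyne. So the two ends of the triple bond carry different groups, and the two alkyne carbons are not interchangeable. The nitro group stands apart from the bonds that are drawn as changing.

The drawn reaction is `[F:2][C:3][F:8].O=[N+]([O-])c1ccc([C:5]#[C:4]c2ccccc2)cc1>>O=[N+]([O-])c1ccc([C:5]2=[C:4](c3ccccc3)[C@:3]2([F:2])[F:8])cc1`. As drawn, from left to right, this step is an addition of a singlet carbene to an alkyne (a cyclopropene forms).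

The left side of the arrow has two partners, the carbene and the alkyne, and the right side has one molecule. Reading the two sides against each other, C3 ends up bonded to both alkyne carbons. Two new bonds form, C3-C4 and C3-C5, and nothing is drawn as breaking. The product is drawn with a three-membered ring. C5-C4, drawn triple on the left, is drawn double on the right. The rings stay on C4 and C5, and the fluorines stay on C3.

What the drawing leaves open is how much energy the step costs, where along the way the transition state comes, and whether the two new bonds form in one motion or in turn. Unless something else is named, an energy here is an electronic energy at B3LYP-D3(BJ)/def2-SVP in the gas phase, and a barrier is counted from the complex of the two partners. Bond orders are Wiberg bond orders in the IAO basis.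

Take C3 and its distance to each of C5 and C4. At 26% of the stretch of the path in which the bonds change the electronic energy at B3LYP-D3(BJ)/def2-SVP in the gas phase is 5.8 kcal/mol above the complex of the two partners, with C3-C5 at 2.59 Å (bond order 0.15), C3-C4 at 2.24 Å (0.22).

How high is the climb from the complex to the transition state? The calculation gives a barrier in electronic energy above the complex of the two partners at B3LYP-D3(BJ)/def2-SVP in the gas phase that comes to 6.2 kcal/mol. Beside it stands a barrier in electronic energy above the complex of the two partners at ωB97M-V/def2-TZVP//B3LYP-D3(BJ)/def2-SVP in the gas phase that comes to 9.9 kcal/mol.

Where does the transition state lie? The transition state comes at 33% of the stretch of the path in which the bonds change. And how far have the bond changes come there? Judged by how far the bond changes have come at the transition state, 25% on average (under 40% early, over 60% late), the transition state is early; the per cent of the stretch says where it lies on the way, which is another measure.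

Do C3-C4 and C3-C5 change together, or one after the other? Along the path C3-C5 lags behind C3-C4. At what point of the stretch does each of them reach the midpoint of its change? C3-C4 is half changed at 43% of the stretch of the path in which the bonds change, and C3-C5 is half changed at 67% of that stretch. The path runs in one stage.

Look again at C3, C4 and C5. At 74% of the stretch of the path in which the bonds change the electronic energy at B3LYP-D3(BJ)/def2-SVP in the gas phase is 11.3 kcal/mol below the complex of the two partners, with C3-C5 at 2.01 Å (bond order 0.56), C3-C4 at 1.47 Å (0.99). The point at 74% of that stretch is not the path's end: its energy stands 40.7 kcal/mol above the minimum at the product end of the path. The computed step has a reaction energy in electronic energy between the minima at the two ends of the path at B3LYP-D3(BJ)/def2-SVP in the gas phase that comes to -52.0 kcal/mol.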